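A: In `C[N+:1](=[CH2:9])[CH-:4][C:7](F)=[C:2](C)[CH3:5]>>C[N:1]([CH3:9])/[CH:4]=[C:7](/F)[C:2](C)=[CH2:5]` the bond H5-C9 has to form and the bond H5-C5 has to break. H5 passes from C5, a methyl carbon on C2, to C9, the methylene carbon on N1. As drawn, from left to right, this step is a [1,6] shift of hydrogen from a methyl group, cis to the dipole on the far carbon of the vinyl group, to the methylene end of a vinyl azomethine ylide, giving an N-methyl-1-aminodiene.

B: And the rest of the skeleton?

A: Read off the two drawings, N1-C9 drops to a single bond and C2-C7 drops to a single bond, while C5-C2 rises to a double bond and C7-C4 rises to a double bond. The formal charges on N1 and C4 are gone in the product.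

B: Then what is open? How high is the barrier at this saddle point, and from where is it counted? Does the number move when the same geometries go to other levels? What does a continuum medium do to it?

A: Let us fix the convention. The setting, unless another is named: electronic energy, ωB97M-V/def2-TZVP//B3LYP-D3(BJ)/def2-SVP, the gas phase, with a barrier measured from the reactant at its lowest located minimum. On that count the calculation finds an 8.8 kcal/mol barrier above the reactant at its lowest located minimum, in electronic energy at ωB97M-V/def2-TZVP//B3LYP-D3(BJ)/def2-SVP in the gas phase.

B: Does the path itself offer a starting point of its own?

A: Yes, its reactant end. From there the climb comes out as a 9.8 kcal/mol barrier above the minimum at the reactant end of the path, in electronic energy at ωB97M-V/def2-TZVP//B3LYP-D3(BJ)/def2-SVP in the gas phase.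

B: Now the levels. What does each one give on these geometries?

A: Side by side, the barrier in electronic energy above the reactant at its lowest located minimum in the gas phase, always with the saddle point and the minima on both sides as optimised at B3LYP-D3(BJ)/def2-SVP, comes to 6.9 kcal/mol at B3LYP-D3(BJ)/def2-SVP, 9.4 kcal/mol at M06-2X/def2-TZVP, 6.1 kcal/mol at ωB97X-D/def2-SVP and 8.8 kcal/mol at ωB97M-V/def2-TZVP.

B: And the shifts against the level of the geometries?

A: With B3LYP-D3(BJ)/def2-SVP as the reference, M06-2X/def2-TZVP//B3LYP-D3(BJ)/def2-SVP gives a barrier, counted from the reactant at its lowest located minimum, that is 2.5 kcal/mol higher, in electronic energy in the gas phase. Next, with B3LYP-D3(BJ)/def2-SVP as the reference, ωB97X-D/def2-SVP//B3LYP-D3(BJ)/def2-SVP moves the barrier, counted from the reactant at its lowest located minimum, by no more than 0.8 kcal/mol, in electronic energy in the gas phase: the two values count as about the same.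

B: What about the medium? Take the four continuum treatments one at a time.

A: Going from the gas phase to a conductor-like polarizable continuum model of acetonitrile at B3LYP-D3(BJ)/def2-SVP, in electronic energy, moves the barrier, counted from the reactant at its lowest located minimum, by 0.4 kcal/mol: the two values count as about the same. Next, going from the gas phase to the SMD (solvation model based on density) continuum model of acetonitrile at B3LYP-D3(BJ)/def2-SVP, in electronic energy, moves the barrier, counted from the reactant at its lowest located minimum, by 0.3 kcal/mol: the two values count as about the same. Then, going from the gas phase to a conductor-like polarizable continuum model of toluene at B3LYP-D3(BJ)/def2-SVP, in electronic energy, moves the barrier, counted from the reactant at its lowest located minimum, by 0.2 kcal/mol: the two values count as about the same. Finally, going from the gas phase to the SMD (solvation model based on density) continuum model of toluene at B3LYP-D3(BJ)/def2-SVP, in electronic energy, moves the barrier, counted from the reactant at its lowest located minimum, by 0.1 kcal/mol: the two values count as about the same.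

B: Where does the step lead?

A: The step shows a reaction energy that comes to -18.5 kcal/mol between the minima at the two ends of the path, in electronic energy at B3LYP-D3(BJ)/def2-SVP in the gas phase. The same step has a reaction energy that comes to -20.7 kcal/mol between the minima at the two ends of the path, in electronic energy at ωB97M-V/def2-TZVP//B3LYP-D3(BJ)/def2-SVP in the gas phase.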